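Take the reaction as drawn, left to right: `COC(=O)[C:6]#[N+:9][N-:4]C.c1csc([CH:5]=[O:1])c1>>COC(=O)[C:6]1=[N:9][N:4](C)[C@H:5](c2cccs2)[O:1]1`. As drawn, from left to right, this step is a 1,3-dipolar cycloaddition of a nitrile imine to a carbonyl group. What sits on the reacting atoms? In the left-hand molecule you find a chain of three atoms: C6, N9 and N4. C6 carries a methyl ester group, bound through the ester's carbonyl carbon, and it is joined to N9 by a triple bond. N9 bears a formal plus charge and has no substituent beyond its two neighbours. N4 bears a formal minus charge and carries a methyl group. And the other molecule? It is an aldehyde: C5 carries one hydrogen, a double bond to O1 and a thiophene ring, attached through the ring carbon next to sulfur. Which bonds have to form? Two: C6-O1 joins the carbon bearing the ester group to the aldehyde oxygen, and N4-C5 joins the methylated nitrogen to the aldehyde carbon. What becomes of the multiple bonds? O1-C5 drops to a single bond. C6-N9 is drawn triple on the left and double on the right. The product as drawn carries no formal charges. What do you get? A five-membered ring with the atoms in the order O1, C6, N9, N4, C5. In that product C5 is a stereocentre, with hydrogen, O1, N4 and the thiophene ring as its four substituents, and the drawing gives one configuration. A barrier is counted from the separated molecules; the structures are the gas-phase ones throughout, and a solvent model is laid on them in single-point calculations; all barriers rest on electronic energies from B3LYP-D3(BJ)/def2-SVP. This step has a barrier of 3.6 kcal/mol in the gas phase and one of 5.1 kcal/mol in a conductor-like polarizable continuum model of toluene; the shift with the change of medium is +1.5 kcal/mol. Taking the 54 counted steps of the class together, this change of medium moves the barrier by +1.6 kcal/mol in the median; +1.0 kcal/mol to +2.1 kcal/mol covers eight of ten steps; this step, itself counted, lies within that span. As for a further step of this class, to get the barrier in the conductor-like model of toluene, add 1.6 kcal/mol to the one in the gas phase; the margin on that is 0.6 kcal/mol (so far does the span reach from its median); the margin tells how well the one medium's barrier can stand in for the other's, nothing on the continuum model's accuracy. With this step's own numbers the rule reads 3.6 kcal/mol plus 1.6 kcal/mol, or 5.2 kcal/mol, while the conductor-like model of toluene gives 5.1 kcal/mol, a distance of 0.1 kcal/mol, inside the margin; without the 1.6 kcal/mol of the rule the gap is 1.5 kcal/mol.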